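`[CH2:3]=[N+:6]=[N-:8].CC(C)/[CH:9]=[CH:2]/C`

Two bonds have to be made here: C3-C9 forms and N8-C2 forms. The partners are `[CH2:3]=[N+:6]=[N-:8]`, a chain of three atoms running C3, N6, N8, and the alkene `CC(C)/[CH:9]=[CH:2]/C`, whose double bond joins C9 and C2. C9 carries the isopropyl group and C2 carries a methyl group.

The product is `CC(C)[C@H:9]1[CH2:3][N:6]=[N:8][C@@H:2]1C`. Its ring has five members: C9, C3, N6, N8 and C2. C3 is a methylene group bonded to C9 on one side and to N6 on the other. N8 is bonded to C2, and a double bond remains between the two nitrogen atoms.

What else has to give way? C9-C2 drops to a single bond, as the alkene becomes part of the ring. C3-N6 drops to a single bond as well. No bond of either partner is cut outright. The whole reaction is written `[CH2:3]=[N+:6]=[N-:8].CC(C)/[CH:9]=[CH:2]/C>>CC(C)[C@H:9]1[CH2:3][N:6]=[N:8][C@@H:2]1C`.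

The drawn structures leave several things open. How long are the two new bonds at successive places along the path? What does the energy do there? Where on the path does the transition state lie? Do the bond changes come in one stage or in several? And how high is the barrier?

Two conventions are needed to follow the path. For the energies, the level is B3LYP-D3(BJ)/def2-SVP in the gas phase and the energies are given in electronic energy, unless something else is named; a barrier is counted from the complex of the two partners. For the state of each bond, the bond orders are of Wiberg's kind, in the IAO basis.

The thing to look at on the reactant side of the path is the pair of gaps between the ends of the three-atom chain and the two alkene carbons. In the calculation, 23% into the stretch of the path in which the bonds change, the electronic energy at B3LYP-D3(BJ)/def2-SVP in the gas phase stands at 17.7 kcal/mol above the complex of the two partners; C3-C9 is 2.44 Å long (bond order 0.18), N8-C2 is 2.42 Å long (0.15).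

Where does the top of the profile come? According to the computed path, the transition state comes at 38% of the stretch of the path in which the bonds change. There the reacting atoms form a ring of five atoms, and judged by how far the bond changes have come, the transition state is early.

Is there a pause between one set of bond changes and another? The bond orders followed from end to end answer this: along the path the bonds change in one stage. Each new bond has its own midpoint. For the carbon-carbon bond, C3-C9 reaches half of its change at 47% of the stretch of the path in which the bonds change. For the nitrogen-carbon bond, N8-C2 reaches half of its change at 53% of that stretch.

Next, look beyond the top, on the product side, again at the same two distances and at the energy relative to the starting complex. Here 75% into the stretch of the path in which the bonds change, the electronic energy at B3LYP-D3(BJ)/def2-SVP in the gas phase stands at 0.7 kcal/mol below the complex of the two partners; C3-C9 is 1.81 Å long (bond order 0.85), N8-C2 is 1.93 Å long (0.72).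

The height of the climb remains. The path's own level yields a barrier in electronic energy above the complex of the two partners at B3LYP-D3(BJ)/def2-SVP in the gas phase that comes to 20.2 kcal/mol. A single-point energy on the same geometries gives a barrier in electronic energy above the complex of the two partners at ωB97M-V/def2-TZVP//B3LYP-D3(BJ)/def2-SVP in the gas phase that comes to 22.8 kcal/mol.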